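In the diazo compound `C[Si](C)(C)[CH:9]=[N+:3]=[N-:2]`, C9 carries a trimethylsilyl group and one hydrogen, and N3 stands between C9 and the terminal N2. In the alkyne `[CH:7]#[C:8]C(C)=O`, C8 bears an acetyl group and C7 bears a hydrogen. The whole step is written `C[Si](C)(C)[CH:9]=[N+:3]=[N-:2].CC(=O)[C:8]#[CH:7]>>CC(=O)[C:8]1=[CH:7][N:2]=[N:3][C@@H:9]1[Si](C)(C)C`. Two bonds form, C9-C8 and N2-C7, and C9-N3 drops to a single bond while C7-C8 drops to a double bond, so a ring of five atoms closes. The step drawn here, read from left to right, is a 1,3-dipolar cycloaddition of a diazo compound to an alkyne.

The forecaster reasoned that the ketone would polarize the triple bond and make C7 the site for a nucleophilic end to attack. It reasoned that the diazo carbon would be that end. The matched pairing would then put C9 onto C7. The forecaster judged the pairing drawn here to be mismatched and expected it to cost more. The forecaster expected a further cost from the trimethylsilyl group meeting the acetyl-bearing C8. It argued that the ketone would still lower the orbital energies of the alkyne enough to hold the barrier down. For the overall energy, the forecaster reasoned that two pi bonds would be traded for two new sigma bonds. It expected the step to release energy on that account.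

What follows is electronic energy at ωB97M-V/def2-TZVP on geometries from B3LYP-D3(BJ)/def2-SVP in the gas phase wherever nothing else is named, with each barrier counted from the separated molecules. The climb to the saddle point comes to a barrier of 11.9 kcal/mol in electronic energy above the separated molecules at ωB97M-V/def2-TZVP//B3LYP-D3(BJ)/def2-SVP in the gas phase. The blind forecast of 13.0 kcal/mol for the barrier in electronic energy above the separated molecules at ωB97M-V/def2-TZVP//B3LYP-D3(BJ)/def2-SVP in the gas phase came out 1.1 kcal/mol too high, which counts as a hit.

The same structures allow a comparison across levels: keeping the structures of the saddle point and of the minima on both sides as B3LYP-D3(BJ)/def2-SVP gave them, the barrier in electronic energy above the separated molecules in the gas phase is 5.8 kcal/mol at B3LYP-D3(BJ)/def2-SVP, 9.0 kcal/mol at M06-2X/6-31G(d), 5.2 kcal/mol at PBE0-D3(BJ)/def2-SVP, 9.9 kcal/mol at ωB97X-D/def2-SVP and 11.9 kcal/mol at ωB97M-V/def2-TZVP. Each of the other levels can then be set beside the level of the geometry. In the first comparison, set against B3LYP-D3(BJ)/def2-SVP, M06-2X/6-31G(d)//B3LYP-D3(BJ)/def2-SVP raises the barrier, counted from the separated molecules, by 3.1 kcal/mol, both in electronic energy in the gas phase. In the second, set against B3LYP-D3(BJ)/def2-SVP, PBE0-D3(BJ)/def2-SVP//B3LYP-D3(BJ)/def2-SVP moves the barrier, counted from the separated molecules, by 0.7 kcal/mol, which counts as about the same, both in electronic energy in the gas phase. In the third, set against B3LYP-D3(BJ)/def2-SVP, ωB97X-D/def2-SVP//B3LYP-D3(BJ)/def2-SVP raises the barrier, counted from the separated molecules, by 4.1 kcal/mol, both in electronic energy in the gas phase.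

The medium comes last. Going from the gas phase to a conductor-like polarizable continuum model of acetonitrile at B3LYP-D3(BJ)/def2-SVP, in electronic energy, raises the barrier, counted from the separated molecules, by 1.7 kcal/mol. With the second model of that solvent, going from the gas phase to the SMD (solvation model based on density) continuum model of acetonitrile at B3LYP-D3(BJ)/def2-SVP, in electronic energy, raises the barrier, counted from the separated molecules, by 1.4 kcal/mol. For the remaining solvent, going from the gas phase to the SMD (solvation model based on density) continuum model of toluene at B3LYP-D3(BJ)/def2-SVP, in electronic energy, raises the barrier, counted from the separated molecules, by 1.1 kcal/mol.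

The step leads to the ring. The path spans a reaction energy of -52.4 kcal/mol in electronic energy between the minima at the two ends of the path at B3LYP-D3(BJ)/def2-SVP in the gas phase. It also spans a reaction energy of -55.8 kcal/mol in electronic energy between the minima at the two ends of the path at ωB97M-V/def2-TZVP//B3LYP-D3(BJ)/def2-SVP in the gas phase. The molecules themselves give a reaction energy of -61.5 kcal/mol in electronic energy between the separate, relaxed molecules of the two sides at ωB97M-V/def2-TZVP//B3LYP-D3(BJ)/def2-SVP in the gas phase. The blind forecast of -46.0 kcal/mol for the reaction energy in electronic energy between the separate, relaxed molecules of the two sides at ωB97M-V/def2-TZVP//B3LYP-D3(BJ)/def2-SVP in the gas phase came out 15.5 kcal/mol too high.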